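`CC(C)(c1c(F)c(F)c(F)c(F)c1F)[C:4]#[CH:1].C[S:7][OH:3]>>CC(C)(c1c(F)c(F)c(F)c(F)c1F)/[CH:4]=[CH:1]/[S@:7](C)=[O:3]`

`CC(C)(c1cccc(Cl)c1)[C:4]#[CH:1].C[S:7][OH:3]>>CC(C)(c1cccc(Cl)c1)/[CH:4]=[CH:1]/[S@:7](C)=[O:3]`

The pair shown is made of two reactions of a single class: from left to right as drawn, a syn addition of a sulfenic acid to an alkyne over five centres, giving the vinyl sulfoxide each time.

The pentafluorophenyl member and the 3-chlorophenyl member share one partner and one set of reacting atoms. On the left-hand side of each stand two molecules. One is the sulfenic acid, in which S7 carries a methyl group and O3, and O3 carries H3. The other is a terminal alkyne: C1 is the alkyne end with its hydrogen, and C4 is the inner alkyne carbon, bonded to a quaternary carbon that bears two methyl groups and an aryl ring. On the right-hand side of each stands one molecule, the vinyl sulfoxide.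

The right-hand side has two bonds that the left-hand side lacks, C4-H3 and C1-S7, and O3-H3 is gone. C4-C1, a triple bond on the left-hand side, is a double bond on the right-hand side. The sulfur-oxygen bond, single on the left-hand side, is drawn double on the right-hand side.

The one group that is changed is the aryl ring. In the pentafluorophenyl member, fluorine stands on all five free ring carbons; in the 3-chlorophenyl member, chlorine stands on a ring carbon meta to the point of attachment. The ring is bonded to the quaternary carbon, and that carbon is bonded to C4. The ring is thus separated from C4 by that one carbon on both sides of each reaction.

The four reaction energies are electronic energies, computed for the gas phase; reaction energies are ranked with their signs, the more negative being the lower, and not ranked at 1.0 kcal/mol or less apart; the four numbers rest on the structures optimised at B3LYP-D3(BJ)/def2-SVP; right-hand side less left-hand side, taken between the separate, relaxed molecules of the two sides: that is either member's reaction energy.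

Taken at B3LYP-D3(BJ)/def2-SVP, the reaction energy is -27.7 kcal/mol in the pentafluorophenyl member's case and -26.5 kcal/mol in the 3-chlorophenyl member's: the pentafluorophenyl member is lower in reaction energy by 1.2 kcal/mol.

The pentafluorophenyl member's reaction energy at B3LYP-D3(BJ)/def2-TZVP amounts to -33.5 kcal/mol, the 3-chlorophenyl member's to -32.7 kcal/mol, 0.8 kcal/mol from each other: no lower member is named.

Subtracting the pentafluorophenyl member's reaction energy from the 3-chlorophenyl member's gives the energy of a formal exchange: the 3-chlorophenyl member's reaction forwards, the pentafluorophenyl member's backwards.

The pentafluorophenyl member's reaction energy shifts by -5.8 kcal/mol between B3LYP-D3(BJ)/def2-SVP and B3LYP-D3(BJ)/def2-TZVP; the 3-chlorophenyl member's shifts by -6.2 kcal/mol; the difference was +1.2 kcal/mol and becomes +0.8 kcal/mol: a change of 0.4 kcal/mol.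

For 217 pairs from 172 reactions of the class, one reaction energy shifts by 5.9 kcal/mol and a pair's difference by 0.4 kcal/mol (median sizes); in eight pairs out of ten the difference changes by 1.2 kcal/mol at most; a lower member can be named at B3LYP-D3(BJ)/def2-SVP in 144 pairs: at B3LYP-D3(BJ)/def2-TZVP the same member is lower in 120, the other in none, and the call is too close in 24; this pair was itself counted.

For a pair of the class that was not counted, the difference at B3LYP-D3(BJ)/def2-TZVP can be put equal to the one at B3LYP-D3(BJ)/def2-SVP, a rule that is off by 1.2 kcal/mol or less eight times out of ten; of the 144 ranked pairs the ranking survives in 120; for a single reaction energy the median shift is 5.9 kcal/mol, two times the difference's 0.4 kcal/mol or more; the counts compare one setting with the other and give no verdict on either level.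

In this pair the difference changes by 0.4 kcal/mol, within the rule's 1.2 kcal/mol; the pentafluorophenyl member lies lower at B3LYP-D3(BJ)/def2-SVP, while at B3LYP-D3(BJ)/def2-TZVP no lower member can be named.

How often such an estimate holds was counted on some computed cases of the class; for further cases it may hold less often.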